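Reading the drawing first: `CS[C:5]([O:9][C@@H:2](CC(F)(F)F)[CH2:7]C)=[S:1]>>C/[CH:7]=[CH:2]/CC(F)(F)F.CS[C:5](=[O:9])[SH:1]`. C2 carries O9, a hydrogen and a methylene that ends in the trifluoromethyl group. C7 sits next to C2 and carries a methyl group and H7. O9 links C2 to C5. C5 carries a sulfur with a methyl group on it and is double-bonded to S1.

Which bonds have to change? H7-S1 forms, H7-C7 breaks and C2-O9 breaks. C7-C2 rises to a double bond, O9-C5 rises to a double bond, and C5-S1 drops to a single bond. Going round from S1 gives C5, O9, C2, C7, H7 and back to S1: the reacting atoms form a ring of six atoms.

The step drawn here, read from left to right, is a Chugaev elimination.

The forecaster reasoned that the soft and polarizable thiocarbonyl sulfur would take up H7 readily. The forecaster argued that H7-C7 would change earlier along the path than C2-O9. It reasoned that double-bond character at C7-C2 would appear only with H7 largely removed. The forecaster expected a central transition state, and it pictured a single stage with no intermediate. The forecaster assumed that the methyl group on C7 and the trifluoromethyl group would roughly cancel, and it judged the barrier from the thermal forcing that such esters would need.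

Note to self on conventions: what follows is electronic energy at B3LYP-D3(BJ)/def2-SVP in the gas phase, with each barrier counted from the minimum at the reactant end of the path, wherever nothing else is named. Also, by bond order is meant the Wiberg bond order in the IAO basis.

Where does the transition state lie? The transition state is reached at 56% of the stretch of the path in which the bonds change. The atoms to watch at that spot are H7, caught between C7 and S1, and O9 on C2: at 56% of the stretch of the path in which the bonds change, the electronic energy at B3LYP-D3(BJ)/def2-SVP in the gas phase is 36.0 kcal/mol above the minimum at the reactant end of the path, with H7-S1 at 1.81 Å (bond order 0.31), H7-C7 at 1.23 Å (0.58), C2-O9 at 2.12 Å (0.28). The blind forecast that the transition state would be central holds: the three forming and breaking bonds have made 46% of their change in bond order at the transition state, on average: by that measure (under 40% early, over 60% late) it is central; where it lies on the way, in per cent of the stretch, is another measure.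

How high is that saddle point? The climb comes out as a 41.1 kcal/mol barrier in electronic energy above the minimum at the reactant end of the path at ωB97M-V/def2-TZVP//B3LYP-D3(BJ)/def2-SVP in the gas phase. The path's own figure is a 36.0 kcal/mol barrier in electronic energy above the minimum at the reactant end of the path at B3LYP-D3(BJ)/def2-SVP in the gas phase. The blind forecast of 34.0 kcal/mol for the barrier in electronic energy above the minimum at the reactant end of the path at B3LYP-D3(BJ)/def2-SVP in the gas phase proved 2.0 kcal/mol too low, which counts as a hit.

Which bond moves first, H7-C7 or C2-O9? The blind forecast that H7-C7 would change before C2-O9 along the path does not hold: along the path H7-C7 lags behind C2-O9. For the bond-by-bond marks, C2-O9 reaches half of its change at 43% of the stretch of the path in which the bonds change, and H7-C7 reaches half of its change at 62% of that stretch. The hydrogen's new partner gets its own line: along the path H7-S1 lags behind C2-O9.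

The blind forecast that the path would run in one stage holds: the path runs in one stage.

Then back to H7-S1 and C2-O9 on the far side of the saddle point: at 97% of the stretch of the path in which the bonds change, the electronic energy at B3LYP-D3(BJ)/def2-SVP in the gas phase is 21.1 kcal/mol above the minimum at the reactant end of the path, with H7-S1 at 1.36 Å (bond order 0.90), H7-C7 at 1.94 Å (0.06), C2-O9 at 2.39 Å (0.04). The point at 97% of that stretch is not the path's end: its energy stands 13.3 kcal/mol above the minimum at the product end of the path. The calculation gives a 7.8 kcal/mol reaction energy in electronic energy between the minima at the two ends of the path at B3LYP-D3(BJ)/def2-SVP in the gas phase.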